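In the azide `COC(=O)[N:2]=[N+:3]=[N-:1]` the ester group sits on N2, N3 stands in the middle and N1 is the terminal nitrogen. In the alkene `C[C:5](C1CC1)=[CH2:6]` C5 bears a methyl group and a cyclopropyl ring, while C6 is a bare methylene end. The product `COC(=O)[N:2]1[N:3]=[N:1][CH2:6][C@:5]1(C)C1CC1` holds a five-membered ring. Two bonds form, N2-C5 and N1-C6, and C5-C6 and N2-N3 each drop to a single bond. The step drawn here, read from left to right, is a 1,3-dipolar cycloaddition of an azide to an alkene.

The forecaster reasoned that the ester group on N2 should lower the empty orbital of the azide, and that the methyl and cyclopropyl groups on C5 should donate into the double bond. In the forecaster's view the alkene would act as the donor and the azide as the acceptor. That matching was expected to bring the barrier below that of a plain alkyl azide with a simple alkene. Bonding N2 to C5 should also bring the ester, methyl and cyclopropyl groups into one region of the transition state, and the forecaster judged that this would raise the barrier. For the reaction energy, the forecaster reasoned that turning two pi bonds into two sigma bonds should make the step strongly downhill. It expected the new quaternary centre, the ring and the lost conjugation with the cyclopropyl ring to trim that gain.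

How high is the barrier? What follows is electronic energy at ωB97M-V/def2-TZVP on geometries from B3LYP-D3(BJ)/def2-SVP in the gas phase, with each barrier counted from the separated molecules, wherever nothing else is named. The calculation gives the step an 18.7 kcal/mol barrier at ωB97M-V/def2-TZVP//B3LYP-D3(BJ)/def2-SVP in the gas phase, in electronic energy, above the separated molecules. The blind forecast of 22.0 kcal/mol for the barrier in electronic energy above the separated molecules at ωB97M-V/def2-TZVP//B3LYP-D3(BJ)/def2-SVP in the gas phase was 3.3 kcal/mol too high.

The count can also start at the complex that the two partners form. The same saddle point then stands at a 22.5 kcal/mol barrier at ωB97M-V/def2-TZVP//B3LYP-D3(BJ)/def2-SVP in the gas phase, in electronic energy, above the complex of the two partners. The distance between the two zeros can also be read at the level of the geometries. Counted from the complex of the two partners the barrier in electronic energy at B3LYP-D3(BJ)/def2-SVP in the gas phase is 6.3 kcal/mol higher than counted from the separated molecules. The depth of the complex is no sharp number here: in a double-zeta basis close partners borrow each other's basis functions, and that lowers both the complex and the transition state by a few kcal/mol against the separated molecules.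

The next question is what other levels make of the same structures. On the geometries optimised at B3LYP-D3(BJ)/def2-SVP, the saddle point's and those of the minima on both sides, the barrier in electronic energy above the separated molecules in the gas phase comes to 11.0 kcal/mol at B3LYP-D3(BJ)/def2-SVP, 17.1 kcal/mol at B3LYP/6-31G(d), 15.3 kcal/mol at B3LYP-D3(BJ)/def2-TZVP, 21.5 kcal/mol at M06-2X/def2-TZVP and 18.7 kcal/mol at ωB97M-V/def2-TZVP. Three moves away from the level of the geometries can be traced one at a time. Going from B3LYP-D3(BJ)/def2-SVP to B3LYP/6-31G(d)//B3LYP-D3(BJ)/def2-SVP, in electronic energy in the gas phase, raises the barrier, counted from the separated molecules, by 6.1 kcal/mol. Going from B3LYP-D3(BJ)/def2-SVP to B3LYP-D3(BJ)/def2-TZVP//B3LYP-D3(BJ)/def2-SVP, in electronic energy in the gas phase, raises the barrier, counted from the separated molecules, by 4.3 kcal/mol. Going from B3LYP-D3(BJ)/def2-SVP to M06-2X/def2-TZVP//B3LYP-D3(BJ)/def2-SVP, in electronic energy in the gas phase, raises the barrier, counted from the separated molecules, by 10.5 kcal/mol.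

What remains is where the step leads. The path ends with a -28.3 kcal/mol reaction energy at ωB97M-V/def2-TZVP//B3LYP-D3(BJ)/def2-SVP in the gas phase, in electronic energy, between the minima at the two ends of the path. The step also has a -23.8 kcal/mol reaction energy at B3LYP-D3(BJ)/def2-SVP in the gas phase, in electronic energy, between the minima at the two ends of the path. The two sides show a -32.1 kcal/mol reaction energy at ωB97M-V/def2-TZVP//B3LYP-D3(BJ)/def2-SVP in the gas phase, in electronic energy, between the separate, relaxed molecules of the two sides. The blind forecast of -29.0 kcal/mol for the reaction energy in electronic energy between the separate, relaxed molecules of the two sides at ωB97M-V/def2-TZVP//B3LYP-D3(BJ)/def2-SVP in the gas phase was 3.1 kcal/mol too high.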